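Which groups sit on the reacting atoms of `[H]/N=[CH:7]\[C@@H:9](C)[C:4](N)=[O:1]>>[H]/N=[CH:7]\[O:1]/[C:4](N)=[CH:9]\C`? C9, a stereocentre, bears one hydrogen and a methyl group and stands between two unsaturated carbons. One is C7, the carbon of an imine, with one hydrogen of its own and a double bond to a nitrogen that also bears one hydrogen. The other is C4, the carbonyl carbon of a primary amide, with an amino group and a double bond to O1. A carbon-oxygen bond forms, a carbon-carbon bond breaks, a carbon-carbon single bond becomes a double bond and a carbon-oxygen double bond becomes a single bond: this pattern the step shares with the other members of its class, steps that start from one molecule, all from two public data sets, all recomputed at one level. The class takes in which changing bonds share an atom and leaves out all else in a structure; in size the members go up to 10 non-hydrogen atoms.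

Which bonds change between these atoms? C9-C7 breaks and C7-O1 forms. In the same step C9-C4 rises to a double bond and C4-O1 drops to a single bond. C7 is the carbon that changes its partner: C9 holds it in the reactant, O1 in the product.

Which atoms take part in the ring? At the saddle point C7, O1, C4 and C9 form a ring of four atoms.

What is new in the product? O1 now links C7 and C4 in an open chain. C7 bears O1 in place of C9, and C4 bears O1 by a single bond and C9 by a double bond. C9, with its hydrogen and methyl group, is a stereocentre no longer.

One level throughout, B3LYP-D3(BJ)/def2-SVP, geometries and harmonic frequencies included; 298.15 K, an ideal gas at 1 atm; in this class one molecule passes through the saddle point; each barrier is taken from the minimum at the reactant end of the path. Zero-point energy, thermal enthalpy and entropy all change on the way up; the first two changes, and minus the temperature times the third, make the electronic barrier a free energy of activation. In free energy the barrier of this step reads 63.5 kcal/mol, in electronic energy 64.3 kcal/mol: they differ by the correction, -0.8 kcal/mol. In the 244 steps counted for this class the median correction is -1.8 kcal/mol, four in five from -3.2 kcal/mol to -0.4 kcal/mol; this step's correction lies inside that range. An estimate for a further step of the class: its electronic barrier with 1.8 kcal/mol taken off, give or take 1.4 kcal/mol; at least four counted steps in five bear that out. What the median correction gives here, 62.5 kcal/mol, misses the computed 63.5 kcal/mol by 1.0 kcal/mol: inside the margin.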